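When `C=C/C=C/C` meets `O=[N+]([O-])C#CC(F)(F)F`, in which two ways can they join, and how high is each barrier?

Begin with the groups on the reacting atoms, as drawn. In the diene `C/[CH:5]=[CH:2]/[CH:6]=[CH2:1]`, C1 is a methylene end and C5 carries the methyl group. The chain runs C5, C2, C6, C1, so C2 stands next to C5 and C6 next to C1. In the alkyne `O=[N+]([O-])[C:7]#[C:3]C(F)(F)F`, C7 bears the nitro group and C3 bears the trifluoromethyl group.

Each end of the diene needs one alkyne carbon, and that leaves two pairings. On the meta path C1-C7 and C5-C3 form, as in `C/[CH:5]=[CH:2]/[CH:6]=[CH2:1].O=[N+]([O-])[C:7]#[C:3]C(F)(F)F>>C[C@@H:5]1[CH:2]=[CH:6][CH2:1][C:7]([N+](=O)[O-])=[C:3]1C(F)(F)F`. On the ortho path C1-C3 and C5-C7 form, giving `C[C@H:5]1[CH:2]=[CH:6][CH2:1][C:3](C(F)(F)F)=[C:7]1[N+](=O)[O-]`. The methyl-bearing C5 is thus bonded to the carbon with the trifluoromethyl group in the meta product, and to the carbon with the nitro group in the ortho product. On both paths C6-C2 rises to a double bond, C1-C6 and C2-C5 drop to single bonds, and C3-C7 drops from a triple to a double bond. Each path runs through a transition state in which the reacting atoms form a ring of six atoms.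

What should one expect from these structures? The forecaster reasoned that the orbital coefficients would decide the matter. It reasoned that the methyl group on C5 would push the largest coefficient of the occupied orbital onto C1. The forecaster judged that the nitro group would be the stronger acceptor and would put the larger coefficient of the empty orbital on C3. The trifluoromethyl group was thought to do little to reverse this. Large would meet large in the C1-C3 pairing of the ortho path. The meta path should pair large with small at both ends. The forecaster thought that on the meta path the methyl group would have to approach the trifluoromethyl group directly. The forecaster expected that the ortho path would have a clearly lower barrier.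

What follows is electronic energy at ωB97M-V/def2-TZVP on geometries from B3LYP-D3(BJ)/def2-SVP in the gas phase, with each barrier counted from the separated molecules, wherever nothing else is named. The blind forecast that the ortho path would have the lower barrier holds: the barrier in electronic energy above the separated molecules at ωB97M-V/def2-TZVP//B3LYP-D3(BJ)/def2-SVP in the gas phase on the ortho path, 6.7 kcal/mol, is lower than that on the meta path, 8.5 kcal/mol. As for the size of the gap, the blind forecast of 2.5 kcal/mol for the gap by which the ortho path would lie below the other, both barriers taken in electronic energy above the separated molecules at ωB97M-V/def2-TZVP//B3LYP-D3(BJ)/def2-SVP in the gas phase, came out 0.7 kcal/mol too large, which counts as a hit. Set side by side, the barrier in electronic energy above the separated molecules at ωB97M-V/def2-TZVP//B3LYP-D3(BJ)/def2-SVP in the gas phase of the ortho path lies 1.8 kcal/mol below that of the meta path. The ortho path is favoured over the meta path, of the paths computed.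

Now to the transition states themselves. By bond order is meant the Wiberg bond order in the IAO basis, by charge the IAO charge, at B3LYP-D3(BJ)/def2-SVP. The transition state is early in both paths. The two paths are about the same in the mean share of their change in bond order that the two forming bonds have made, the charge on C1 and the charge on C5, all at the transition state. Where the paths part is their synchronicity, and here the synchronicity at the ortho transition state, 0.61, is smaller than that at the meta transition state, 0.85.

Look next at the two alkyne carbons. On the meta path they carry 0.02 e on C7 at the meta transition state and -0.11 e on C3. On the ortho path they carry 0.01 e on C7 at the ortho transition state and -0.08 e on C3.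

Past the transition states lie the two products, and the reaction energy in electronic energy between the separate, relaxed molecules of the two sides at ωB97M-V/def2-TZVP//B3LYP-D3(BJ)/def2-SVP in the gas phase on the meta path, -84.7 kcal/mol, and that on the ortho path, -85.5 kcal/mol, are about the same. Finally, the calculation also has barriers from the method behind the geometries, and the barrier in electronic energy above the separated molecules at B3LYP-D3(BJ)/def2-SVP in the gas phase on the meta path, 2.7 kcal/mol, is higher than that on the ortho path, -0.1 kcal/mol.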